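`C/[N:4]=[C:5](\C)[CH:9]([NH2:1])[CH2:6]C>>[H]/[N:1]=[CH:9]/[C:5](C)([NH:4]C)[CH2:6]C`

The reactant as drawn is an open chain in which a carbon bearing a primary amino group and an ethyl group sits next to the carbon of an N-methyl imine. In the product the ethyl group and one amino hydrogen have changed places along that chain. C6-C5 forms, N4-H1 forms, C9-C6 breaks, N1-H1 breaks. The reacting atoms make up a ring of six atoms at the transition state.

The IAO charges on the named atoms, at B3LYP-D3(BJ)/def2-SVP, in e, each at the reactant end of the path, at the transition state and at the product end: C6 -0.24, -0.27, -0.24; C9 0.00, 0.07, 0.06; N1 -0.56, -0.39, -0.42; H1 0.24, 0.28, 0.24; N4 -0.29, -0.53, -0.41; C5 0.18, 0.15, 0.13.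

N4 is the imine nitrogen with the methyl group on it, joined to C5 by the double bond of the drawing. For this atom the calculation finds that at the transition state N4 is more negative than at the reactant end of the path, by 0.24 e, and than at the product end, by 0.12 e.

N1 is the nitrogen of the amino group on C9, and it carries H1 in the reactant. On that side of the ring, among the named atoms N1 has become more positive by 0.17 e on the way to the transition state, more than any other.

Summed without regard to sign, the charge on the named atoms is larger at the transition state than at either end of the path.

The Wiberg bond orders (IAO basis, at B3LYP-D3(BJ)/def2-SVP) of the bonds that change, again at the reactant end of the path, the transition state and the product end: C6-C5 0.01, 0.52, 0.94; N4-H1 0.04, 0.20, 0.88; C9-C6 0.97, 0.24, 0.01; N1-H1 0.88, 0.69, 0.03; C9-N1 1.03, 1.53, 1.98; C5-N4 1.88, 1.34, 1.01.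

C9-C6 ties the methylene carbon of the ethyl group to the amine-bearing carbon, and N4-H1 is the bond that turns the imine nitrogen into a secondary amine. In the computed bond orders, at the transition state C9-C6, which breaks, has gone through 76% of its change in bond order, the most among the bonds that form or break, and N4-H1, which forms, through 19%, the least.

Added up over the changing bonds that end at one atom, the Wiberg orders at the reactant end of the path, at the transition state and at the product end come to: N4 (N4-H1 and C5-N4): 1.92, 1.54, 1.89, lowest at the transition state; N1 (N1-H1 and C9-N1): 1.91, 2.22, 2.01, highest at the transition state.

Where a labelled atom with two or more changing bonds is more negative at the transition state than at either end of the path, the sum of these bonds' orders is lowest at the transition state, by 0.10 or more against both ends, in 95 of every 100 such atoms in the steps computed for this set as this one was, neither lowest nor highest by that much in 5, and highest in 0; N4 belongs to the 95 with the lowest sum at the transition state.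

For the passage of the ethyl group from C9 to C5 in the same step as the passage of H1, the calculation gives a barrier in electronic energy above the minimum at the reactant end of the path at ωB97M-V/def2-TZVP//B3LYP-D3(BJ)/def2-SVP in the gas phase that comes to 59.4 kcal/mol.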